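I need one bond made and three broken in `O=[N+]([O-])c1cccc(-c2cc[c:5](-[c:3]3[n:2][o:9][c:4](=O)[o:7]3)cc2)c1>>O=[C:4]=[O:9].O=[N+]([O-])c1cccc(-c2cc[c:5]([N:2]=[C:3]=[O:7])cc2)c1`: C5-N2 forms, while C5-C3, N2-O9 and C4-O7 break. One molecule goes in and two come out. I take the left side. The five-membered ring runs C3, N2, O9, C4, O7 and back to C3. N2 is bonded to C3 and O9. O7 is bonded to C3 and C4. C4 also carries a carbonyl oxygen outside the ring. C3 carries a benzene ring through C5. Para to C5 on that ring sits a second benzene ring, and this one bears a nitro group meta to the link. Those parts stay as drawn on both sides.

Now the right side. The ring opens at N2-O9 and at C4-O7. C5-C3 lies outside the ring. C5 ends up on N2. N2 stays on C3, and C3 keeps O7. C3-O7 rises to a double bond. C4 keeps O9 and its carbonyl oxygen. O9-C4 rises to a double bond, and this fragment leaves as carbon dioxide.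

As drawn, from left to right, this step is a loss of carbon dioxide from a dioxazolone to an isocyanate (the Lossen type).

I fix my terms now. Energies are given in electronic energy at B3LYP-D3(BJ)/def2-SVP in the gas phase, unless something else is named, and a barrier is counted from the minimum at the reactant end of the path. Charges are IAO charges and bond orders are Wiberg bond orders in the IAO basis.

I walk the path from the reactant end. I keep my eye on C5 and N2, and on the ring bonds at O9 and O7. At 1% of the stretch of the path in which the bonds change the electronic energy at B3LYP-D3(BJ)/def2-SVP in the gas phase is 11.2 kcal/mol above the minimum at the reactant end of the path, with C5-N2 at 2.40 Å (bond order 0.01), C5-C3 at 1.50 Å (0.99), N2-O9 at 1.45 Å (0.95), C4-O7 at 1.50 Å (0.85).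

Where does the transition state lie? The transition state lies at 36% of the stretch of the path in which the bonds change. Judged by how far the bond changes have come, the transition state is central.

How high is it? The climb comes out as a 42.3 kcal/mol barrier in electronic energy above the minimum at the reactant end of the path at B3LYP-D3(BJ)/def2-SVP in the gas phase. Beside it stands a 44.9 kcal/mol barrier in electronic energy above the minimum at the reactant end of the path at ωB97M-V/def2-TZVP//B3LYP-D3(BJ)/def2-SVP in the gas phase.

What do the four bonds show at that saddle point? At 36% of the stretch of the path in which the bonds change the electronic energy at B3LYP-D3(BJ)/def2-SVP in the gas phase is 42.3 kcal/mol above the minimum at the reactant end of the path, with C5-N2 at 2.15 Å (bond order 0.17), C5-C3 at 1.53 Å (0.85), N2-O9 at 1.93 Å (0.35), C4-O7 at 2.11 Å (0.21).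

Which of them has come further there? N2-O9 is further along than C5-N2 at the transition state, and C4-O7 is further along than C5-C3 at the transition state.

Do the bonds change together or one after the other? Along the path C5-N2 lags behind C4-O7, and along the path C5-C3 lags behind N2-O9. The path has a single stage.

I go back to C5 and N2, with C5-C3 beside them. At 98% of the stretch of the path in which the bonds change the electronic energy at B3LYP-D3(BJ)/def2-SVP in the gas phase is 16.2 kcal/mol below the minimum at the reactant end of the path, with C5-N2 at 1.45 Å (bond order 0.93), C5-C3 at 2.04 Å (0.09), N2-O9 at 2.73 Å (0.00), C4-O7 at 2.57 Å (0.01). At 98% of that stretch the path is not yet at its end: the energy there lies 30.0 kcal/mol above the minimum at the product end of the path. For the whole step I have a reaction energy in electronic energy between the minima at the two ends of the path at B3LYP-D3(BJ)/def2-SVP in the gas phase that comes to -46.2 kcal/mol.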